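Let us put the step on the board: `C=C/[CH:2]=[N+:9](/C)[O-:6].C[C:1](C)=[CH:4]OC(F)(F)F>>C=C[C@H:2]1[N:9](C)[O:6][C:1](C)(C)[C@H:4]1OC(F)(F)F`. On the left, C2 carries a vinyl group and is doubly bonded to N9, and N9 bears a methyl group and the formally negative O6. In the other partner, C1 carries two methyl groups, C4 carries a hydrogen and the trifluoromethoxy group, and a double bond joins these two carbons. Going across, C2-C4 forms, O6-C1 forms, C2-N9 drops to a single bond and C4-C1 drops to a single bond. C2, N9, O6, C1 and C4 thus close into a ring of five atoms.

The step drawn here, read from left to right, is a 1,3-dipolar cycloaddition of a nitrone to an alkene.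

The calculated transition state is exo, with the reacting atoms in a ring of five atoms. We have one saddle point here, and somebody asks how high it is. What number do we write down, and how does that number move when we change what we count, or the method we count it with?

Here the level is ωB97M-V/def2-TZVP//B3LYP-D3(BJ)/def2-SVP in the gas phase, energies are told in electronic energy and a barrier is measured from the separated molecules, save where something else is named. For the bare electronic energy, the saddle point comes with an 18.2 kcal/mol barrier in electronic energy above the separated molecules at ωB97M-V/def2-TZVP//B3LYP-D3(BJ)/def2-SVP in the gas phase.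

Now we walk through the kinds of energy, one at a time. With the zero-point term included, we write a 19.3 kcal/mol barrier in electronic energy with zero-point energy above the separated molecules at ωB97M-V/def2-TZVP//B3LYP-D3(BJ)/def2-SVP in the gas phase. Enthalpy gets its own entry, an 18.6 kcal/mol barrier in enthalpy above the separated molecules at ωB97M-V/def2-TZVP//B3LYP-D3(BJ)/def2-SVP in the gas phase. Free energy comes next, and we write a 33.5 kcal/mol barrier in free energy (harmonic, 1 atm) above the separated molecules at ωB97M-V/def2-TZVP//B3LYP-D3(BJ)/def2-SVP in the gas phase. Beside it goes a second entry: the barrier, counted from the separated molecules, rises by 15.3 kcal/mol when free energy (harmonic, 1 atm) takes the place of electronic energy at B3LYP-D3(BJ)/def2-SVP in the gas phase.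

The treatment of low modes after Grimme gives each vibration an entropy between that of a harmonic oscillator and that of a free rotor, nearer the rotor the softer the vibration, while zero-point energy and enthalpy stay harmonic. With that treatment the entry becomes a 33.9 kcal/mol barrier in free energy (low modes after Grimme, 1 atm) above the separated molecules at ωB97M-V/def2-TZVP//B3LYP-D3(BJ)/def2-SVP in the gas phase.

Now for the standard state. The harmonic entry turns into a 31.6 kcal/mol barrier in free energy (harmonic, 1 M) above the separated molecules at ωB97M-V/def2-TZVP//B3LYP-D3(BJ)/def2-SVP in the gas phase. The entry with Grimme's low modes turns into a 32.0 kcal/mol barrier in free energy (low modes after Grimme, 1 M) above the separated molecules at ωB97M-V/def2-TZVP//B3LYP-D3(BJ)/def2-SVP in the gas phase.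

We leave the kind of energy alone and ask what the method does. On the geometries optimised at B3LYP-D3(BJ)/def2-SVP, the saddle point's and those of the minima on both sides, the barrier in electronic energy above the separated molecules in the gas phase comes to 13.8 kcal/mol at B3LYP-D3(BJ)/def2-SVP, 14.0 kcal/mol at B3LYP-D3(BJ)/6-31G(d), 20.3 kcal/mol at M06-2X/def2-TZVP, 19.1 kcal/mol at ωB97X-D/6-311+G(d,p) and 18.2 kcal/mol at ωB97M-V/def2-TZVP.

We take the changes against the level that supplied those geometries one by one. One change stays within the same functional: in electronic energy in the gas phase, the change from B3LYP-D3(BJ)/def2-SVP to B3LYP-D3(BJ)/6-31G(d)//B3LYP-D3(BJ)/def2-SVP moves the barrier, counted from the separated molecules, by 0.2 kcal/mol: the two values count as about the same. A second takes us to another functional: in electronic energy in the gas phase, the change from B3LYP-D3(BJ)/def2-SVP to M06-2X/def2-TZVP//B3LYP-D3(BJ)/def2-SVP raises the barrier, counted from the separated molecules, by 6.5 kcal/mol. A third does so too: in electronic energy in the gas phase, the change from B3LYP-D3(BJ)/def2-SVP to ωB97X-D/6-311+G(d,p)//B3LYP-D3(BJ)/def2-SVP raises the barrier, counted from the separated molecules, by 5.3 kcal/mol.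

Where does the step lead? The step shows a reaction energy of -19.0 kcal/mol in electronic energy between the minima at the two ends of the path at ωB97M-V/def2-TZVP//B3LYP-D3(BJ)/def2-SVP in the gas phase. The calculation also gives a reaction energy of -9.6 kcal/mol in electronic energy between the minima at the two ends of the path at B3LYP-D3(BJ)/def2-SVP in the gas phase.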